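Bonds to make and break, by atom label, in `CC(=O)[N-:3]/[N+:1](C)=[N:6]/C.COC(=O)[CH:9]=[CH2:5]>>COC(=O)[C@H:9]1[N:3](C(C)=O)[N:1](C)[N:6](C)[CH2:5]1`. As drawn, from left to right, this step is a 1,3-dipolar cycloaddition of an azimine to an alkene.

Two bonds form: N6-C5 and N3-C9. No bond goes entirely as drawn, but N6-N1 drops to a single bond and C5-C9 drops to a single bond. The azimine `C/[N:6]=[N+:1](\C)[N-:3]C(C)=O` is an open chain of three nitrogens, N3, N1 and N6. N3 carries the negative charge and an acetyl group. N1, the middle atom, carries the positive charge and a methyl group. N6 bears a methyl group of its own and is double-bonded to N1. The alkene `[CH2:5]=[CH:9]C(=O)OC` is methyl acrylate: C5 is its methylene end, and C9 bears one hydrogen and the methoxycarbonyl group. In the product `COC(=O)[C@@H:9]1[CH2:5][N:6](C)[N:1](C)[N:3]1C(C)=O`, N3, N1, N6, C5 and C9 make up a five-membered ring with no formal charges, and C9 is drawn as a stereocentre.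

Every barrier here is an electronic energy at B3LYP-D3(BJ)/def2-SVP; the structures are the gas-phase ones throughout, and a solvent model is laid on them in single-point calculations; as its zero a barrier has the separated molecules. For this step a barrier of 3.4 kcal/mol in the gas phase stands beside one of 6.4 kcal/mol in a conductor-like polarizable continuum model of acetonitrile: the change of medium shifts the barrier by +3.0 kcal/mol. Looking at all 203 counted steps of this class, the barrier shifts by a median of +4.1 kcal/mol, in eight of ten steps by +1.7 kcal/mol to +6.3 kcal/mol; this step belongs to those counted and lies within that span. Turning to a further step of this class, the barrier in the conductor-like model of acetonitrile is estimated as the one in the gas phase plus 4.1 kcal/mol, the margin being 2.4 kcal/mol, the span's greatest distance from the median; what the margin covers is the shift's spread among the counted steps, not a model's error; with 2.4 kcal/mol of margin on 4.1 kcal/mol, eight cases of ten share the sign of the shift, while its size runs from +1.7 kcal/mol to +6.3 kcal/mol. For the step at hand, 3.4 kcal/mol plus 4.1 kcal/mol gives 7.5 kcal/mol; computed in the conductor-like model of acetonitrile, the barrier is 6.4 kcal/mol, a distance of 1.1 kcal/mol, inside the margin; without the 4.1 kcal/mol of the rule the gap is 3.0 kcal/mol. The transition state computed for this step is the exo one. With the geometries unchanged, a better level, ωB97M-V/def2-TZVP, gives this step a gas-phase barrier of 11.3 kcal/mol.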